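The forecaster had the structures, the list of bonds that change, the level and the medium in front of it, and it had no number of the calculation. The reaction as drawn is `[C-:7]#[O+:9].CC[C:1](=O)[O:2]N>>CC[C:1](=O)[C:7](=[O:9])[O:2]N`. Here partner A is `[C-:7]#[O+:9]`, which bears C7 and O9, and partner B is `CC[C:1](=O)[O:2]N`, which bears C1 and O2. In partner B an ethyl group stands on the carbonyl carbon C1, and C1 also carries O2, which is bonded to an amino nitrogen. In partner A, C7 is triply bonded to O9. In the product the ethyl group and the carbonyl group remain on C1, C1 bears C7, and C7 carries both O9 and O2. As drawn, C1-C7 forms, C7-O2 forms and C1-O2 breaks, while C7-O9 goes from a triple bond to a double bond.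

The forecaster pictured a concerted insertion of carbon monoxide through one three-centred transition state. It reasoned that carbon monoxide was a reluctant partner at carbon in either role. The forecaster expected the electrophilic acyl carbon C1 to help the first contact. It reasoned that O2 could not simply leave and would have to swing onto C7. The forecaster judged this cyclic shift of three heavy atoms to be costly. It pictured a weakly basic oxygen attacking a carbon still triply bonded to oxygen. The forecaster expected C1-C7 to be well on its way, since C1 should draw C7 in. It expected C1-O2 to be stretched but not yet broken. The forecaster concluded that the transition state would be central.

The calculation now takes over. For what follows, energies are given in electronic energy at ωB97M-V/def2-TZVP//B3LYP-D3(BJ)/def2-SVP in the gas phase, unless something else is named, and a barrier is counted from the complex of the two partners. The step as a whole carries a 4.0 kcal/mol reaction energy in electronic energy between the minima at the two ends of the path at ωB97M-V/def2-TZVP//B3LYP-D3(BJ)/def2-SVP in the gas phase. The frontier orbitals of the separate partners give a first measure of their pairing: the gap from the HOMO of partner A to the LUMO of partner B at B3LYP-D3(BJ)/def2-SVP, 10.3 eV, is larger than the gap from the HOMO of partner B to the LUMO of partner A at B3LYP-D3(BJ)/def2-SVP, 6.3 eV. The distortion of the two partners comes next: the electronic distortion energy of partner B at B3LYP-D3(BJ)/def2-SVP in the gas phase, 41.2 kcal/mol, is larger than that of partner A, 0.6 kcal/mol. How high does the saddle point stand? The barrier in electronic energy above the complex of the two partners in the gas phase, always with the saddle point and the minima on both sides as optimised at B3LYP-D3(BJ)/def2-SVP, comes to 48.8 kcal/mol at B3LYP-D3(BJ)/def2-SVP, 57.7 kcal/mol at M06-2X/def2-TZVP and 56.8 kcal/mol at ωB97M-V/def2-TZVP. The blind forecast of 42.0 kcal/mol for the barrier in electronic energy above the complex of the two partners at ωB97M-V/def2-TZVP//B3LYP-D3(BJ)/def2-SVP in the gas phase came out 14.8 kcal/mol too low.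

The geometry of the saddle point comes next, bond by bond. The new link between the two carbons shows a C1-C7 distance of 1.57 Å at the transition state, beside a C1-C7 distance of 1.54 Å at the product end of the path. The blind forecast of 1.95 Å for C1-C7 at the transition state came out 0.38 Å too long. The old link from the acyl carbon to oxygen begins at a C1-O2 distance of 1.35 Å at the reactant end of the path and stands at a C1-O2 distance of 1.78 Å at the transition state. The forecast of 1.72 Å for C1-O2 came out 0.06 Å too short, which counts as a hit. The path then carries O2 toward C7, with a C7-O2 distance of 1.93 Å and a C7-O2 distance of 1.33 Å at the product end of the path.

Lengths are one measure of these changes, and the electronic structure is another. For this second measure, charges are IAO charges and bond orders are Wiberg bond orders in the IAO basis, at B3LYP-D3(BJ)/def2-SVP. The optimised saddle point has C1-C7 with a bond order of 0.81 at the transition state, C7-O2 with a bond order of 0.38 and C1-O2 with a bond order of 0.42. Within the former carbon monoxide unit, the computed structure has C7-O9 with a bond order of 2.20. Charge also passes between the two molecules: partner A has given up 0.19 e of charge at the transition state, and partner B has taken up 0.19 e of charge at the transition state.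

How far has each bond come? C1-C7 has covered 90% of the way to its product bond order at the transition state, and C1-O2 has covered 62% of the way to its product bond order. For the bond between C7 and O2, C7-O2 has covered 33% of the way to its product bond order. On average the three forming and breaking bonds stand at 62% of their change in bond order. The blind forecast that the transition state would be central does not hold: the saddle point is late.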